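The ring to keep an eye on is the one in which the bonds change, and the reaction as drawn shows where it comes from: `O=C1CC[N+:5](=[CH2:6])[N-:8]1.C[C:4]#[C:1]Br>>C[C:4]1=[C:1](Br)[N:8]2C(=O)CC[N:5]2[CH2:6]1`. At the saddle point the reacting atoms C6, N5, N8, C1 and C4 form a ring of five atoms. As drawn, from left to right, this step is a 1,3-dipolar cycloaddition of an azomethine imine to an alkyne.

Start with what anyone can read off the drawing. One molecule, `[CH2:6]=[N+:5]1CCC(=O)[N-:8]1`, is a five-membered ring with a carbonyl group. N5 carries the positive charge and a methylene end, C6, on a double bond, and its ring neighbour N8 carries the negative charge. The other molecule, `C[C:4]#[C:1]Br`, is an alkyne with a methyl group on C4 and a bromine on C1. Two bonds form: C6-C4 and N8-C1. C6-N5 drops to a single bond. C4-C1, a triple bond on the left, stands as a double bond in the product, `C[C:4]1=[C:1](Br)[N:8]2C(=O)CC[N:5]2[CH2:6]1`. That product has two five-membered rings sharing N5 and N8, with the bromine still on C1 and the methyl group still on C4.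

Anyone planning this step has two plain questions. How high is the barrier? And how much do the barrier and the reaction energy depend on the level used? The saddle point and the minima on both sides were optimised at B3LYP-D3(BJ)/def2-SVP, and every other level here is a single point on those structures.

What follows is electronic energy at B3LYP-D3(BJ)/def2-SVP in the gas phase, with each barrier counted from the separated molecules, wherever nothing else is named. On those structures the calculation has an 8.1 kcal/mol barrier above the separated molecules, in electronic energy at B3LYP-D3(BJ)/def2-SVP in the gas phase. The step as a whole comes to a reaction energy of -60.7 kcal/mol between the separate, relaxed molecules of the two sides, in electronic energy at B3LYP-D3(BJ)/def2-SVP in the gas phase.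

What comes out at the next level? On the same geometries it yields a 14.0 kcal/mol barrier above the separated molecules, in electronic energy at M06-2X/def2-TZVP//B3LYP-D3(BJ)/def2-SVP in the gas phase. For the step as a whole it yields a reaction energy of -54.9 kcal/mol between the separate, relaxed molecules of the two sides, in electronic energy at M06-2X/def2-TZVP//B3LYP-D3(BJ)/def2-SVP in the gas phase. With B3LYP-D3(BJ)/def2-SVP as the reference, M06-2X/def2-TZVP//B3LYP-D3(BJ)/def2-SVP gives a barrier, counted from the separated molecules, that is 5.9 kcal/mol higher, in electronic energy in the gas phase.

One level remains. What does it give? On the same geometries it comes to a 7.4 kcal/mol barrier above the separated molecules, in electronic energy at PBE0-D3(BJ)/def2-SVP//B3LYP-D3(BJ)/def2-SVP in the gas phase. For the step as a whole the figure is a reaction energy of -69.2 kcal/mol between the separate, relaxed molecules of the two sides, in electronic energy at PBE0-D3(BJ)/def2-SVP//B3LYP-D3(BJ)/def2-SVP in the gas phase. With B3LYP-D3(BJ)/def2-SVP as the reference, PBE0-D3(BJ)/def2-SVP//B3LYP-D3(BJ)/def2-SVP moves the barrier, counted from the separated molecules, by no more than 0.7 kcal/mol, in electronic energy in the gas phase: the two values count as about the same.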